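I start from what is drawn. One molecule is `Clc1ccccc1[C:4]#[N+:9][O-:7]`. C4 is triply bonded to N9, N9 carries the positive formal charge, and O7 carries the negative one. C4 also holds a benzene ring, and that ring has a chlorine on the carbon next to the point of attachment. The second molecule is `C1[CH:8]=[CH:6]1`, a ring of three carbons. C8 and C6 share its double bond, each bears one hydrogen, and both are tied to the same methylene carbon.

Now the product, `Clc1ccccc1[C:4]1=[N:9][O:7][C@H:6]2C[C@@H:8]12`. I compare atom by atom. C4-C8 forms. O7-C6 forms. Those are the two new bonds. C4-N9 drops to a double bond. C8-C6 drops to a single bond. The aryl group stays on C4 and the methylene bridge stays on C8 and C6. So the product has a ring of five atoms fused to the ring of three carbons along the bond they share.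

I write the whole step once: `Clc1ccccc1[C:4]#[N+:9][O-:7].C1[CH:8]=[CH:6]1>>Clc1ccccc1[C:4]1=[N:9][O:7][C@H:6]2C[C@@H:8]12`. At the saddle point the reacting atoms C4, N9, O7, C6 and C8 form a ring of five atoms.

What do I want to know? How high is the barrier? What is the reaction energy? And how does each number depend on the level that is named with it? I fix the convention: unless something else is named, an energy here is an electronic energy at B3LYP-D3(BJ)/def2-SVP in the gas phase, and a barrier is counted from the separated molecules. That is also the level at which the saddle point and the minima on both sides were optimised. Every further level is a single point on those structures.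

I take the geometry's own level as the reference. The calculation finds a barrier of 5.8 kcal/mol in electronic energy above the separated molecules at B3LYP-D3(BJ)/def2-SVP in the gas phase. For the whole step it returns a reaction energy of -68.3 kcal/mol in electronic energy between the separate, relaxed molecules of the two sides at B3LYP-D3(BJ)/def2-SVP in the gas phase.

Next level. Here the saddle point stands at a barrier of 12.2 kcal/mol in electronic energy above the separated molecules at M06-2X/def2-TZVP//B3LYP-D3(BJ)/def2-SVP in the gas phase. As for the shift, going from B3LYP-D3(BJ)/def2-SVP to M06-2X/def2-TZVP//B3LYP-D3(BJ)/def2-SVP, in electronic energy in the gas phase, raises the barrier, counted from the separated molecules, by 6.4 kcal/mol. The step comes with a reaction energy of -70.1 kcal/mol in electronic energy between the separate, relaxed molecules of the two sides at M06-2X/def2-TZVP//B3LYP-D3(BJ)/def2-SVP in the gas phase.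

I go on. The single points yield a barrier of 9.7 kcal/mol in electronic energy above the separated molecules at ωB97M-V/def2-TZVP//B3LYP-D3(BJ)/def2-SVP in the gas phase. Against the reference, going from B3LYP-D3(BJ)/def2-SVP to ωB97M-V/def2-TZVP//B3LYP-D3(BJ)/def2-SVP, in electronic energy in the gas phase, raises the barrier, counted from the separated molecules, by 3.9 kcal/mol. Beside it stands a reaction energy of -74.7 kcal/mol in electronic energy between the separate, relaxed molecules of the two sides at ωB97M-V/def2-TZVP//B3LYP-D3(BJ)/def2-SVP in the gas phase.

Two levels remain, and their names differ in the basis set alone. With the one, I get a barrier of 11.7 kcal/mol in electronic energy above the separated molecules at ωB97X-D/def2-TZVP//B3LYP-D3(BJ)/def2-SVP in the gas phase. Counted from the reference, going from B3LYP-D3(BJ)/def2-SVP to ωB97X-D/def2-TZVP//B3LYP-D3(BJ)/def2-SVP, in electronic energy in the gas phase, raises the barrier, counted from the separated molecules, by 5.9 kcal/mol. The step has a reaction energy of -70.3 kcal/mol in electronic energy between the separate, relaxed molecules of the two sides at ωB97X-D/def2-TZVP//B3LYP-D3(BJ)/def2-SVP in the gas phase.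

With the other, the computed value is a barrier of 10.5 kcal/mol in electronic energy above the separated molecules at ωB97X-D/6-311+G(d,p)//B3LYP-D3(BJ)/def2-SVP in the gas phase. For the step I note a reaction energy of -71.6 kcal/mol in electronic energy between the separate, relaxed molecules of the two sides at ωB97X-D/6-311+G(d,p)//B3LYP-D3(BJ)/def2-SVP in the gas phase. And the shift: going from B3LYP-D3(BJ)/def2-SVP to ωB97X-D/6-311+G(d,p)//B3LYP-D3(BJ)/def2-SVP, in electronic energy in the gas phase, raises the barrier, counted from the separated molecules, by 4.7 kcal/mol.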